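The drawing `CC(=O)O[C:1]([CH:5]=[CH2:8])=[CH2:2].O=C[C:3](F)=[CH2:4]>>CC(=O)O[C:1]1=[CH:5][CH2:8][CH2:4][C@@:3](F)(C=O)[CH2:2]1` puts an ester oxygen on C1, between the methylene end C2 and the vinyl carbon C5, and a fluorine and a formyl group on C3, next to the methylene end C4. The step drawn here, read from left to right, is a Diels-Alder reaction. The diene ends C2 and C8 meet the dienophile atoms C3 and C4: C2-C3 and C8-C4 form, C1-C5 rises to a double bond, and C8-C5, C1-C2 and C4-C3 each drop to a single bond. The product ring has six carbons, and C3 ends up as a quaternary centre bearing the fluorine and the formyl group.

The forecaster reasoned that the ester oxygen would be a mild donor into the diene. It thought that the formyl group would activate the dienophile, and that the fluorine and the new quaternary centre would blunt that activation. The forecaster expected a barrier somewhat below that of an unactivated pair from this balance. The forecaster reasoned that two pi bonds becoming two sigma bonds in a six-membered ring would make the reaction strongly downhill.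

For the numbers from here on, unless the sentence names something else, read every energy as electronic energy at ωB97M-V/def2-TZVP on geometries from B3LYP-D3(BJ)/def2-SVP in the gas phase and every barrier as measured from the separated molecules. The calculation arrives at a 16.1 kcal/mol barrier at ωB97M-V/def2-TZVP//B3LYP-D3(BJ)/def2-SVP in the gas phase, in electronic energy, above the separated molecules. The blind forecast of 17.0 kcal/mol for the barrier in electronic energy above the separated molecules at ωB97M-V/def2-TZVP//B3LYP-D3(BJ)/def2-SVP in the gas phase turned out 0.9 kcal/mol too high, which counts as a hit. The same saddle point also carries a 20.4 kcal/mol barrier at ωB97M-V/def2-TZVP//B3LYP-D3(BJ)/def2-SVP in the gas phase, in electronic energy, above the complex of the two partners. The distance between the two zeros can also be read at the level of the geometries. Counted from the complex of the two partners the barrier in electronic energy at B3LYP-D3(BJ)/def2-SVP in the gas phase is 6.2 kcal/mol higher than counted from the separated molecules. Keep basis-set superposition in mind: with a double-zeta basis, partners that sit close use each other's basis functions, so the complex and the saddle point both come out a few kcal/mol too low relative to the separated molecules.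

Next the geometries stay fixed and only the energy evaluation varies. Side by side, the barrier in electronic energy above the separated molecules in the gas phase, always with the saddle point and the minima on both sides as optimised at B3LYP-D3(BJ)/def2-SVP, comes to 8.2 kcal/mol at B3LYP-D3(BJ)/def2-SVP, 13.1 kcal/mol at M06-2X/6-311+G(d,p), 13.0 kcal/mol at ωB97X-D/def2-SVP, 16.8 kcal/mol at ωB97X-D/def2-TZVP and 16.1 kcal/mol at ωB97M-V/def2-TZVP. As a shift, set against B3LYP-D3(BJ)/def2-SVP, M06-2X/6-311+G(d,p)//B3LYP-D3(BJ)/def2-SVP raises the barrier, counted from the separated molecules, by 4.9 kcal/mol; both barriers are in electronic energy in the gas phase. In the same comparison, set against B3LYP-D3(BJ)/def2-SVP, ωB97X-D/def2-SVP//B3LYP-D3(BJ)/def2-SVP raises the barrier, counted from the separated molecules, by 4.8 kcal/mol; both barriers are in electronic energy in the gas phase. Likewise, set against B3LYP-D3(BJ)/def2-SVP, ωB97X-D/def2-TZVP//B3LYP-D3(BJ)/def2-SVP raises the barrier, counted from the separated molecules, by 8.6 kcal/mol; both barriers are in electronic energy in the gas phase.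

Solvent enters last. At B3LYP-D3(BJ)/def2-SVP, in electronic energy, a conductor-like polarizable continuum model of toluene in place of the gas phase moves the barrier, counted from the separated molecules, by 0.0 kcal/mol: the two values count as about the same. In the same way, at B3LYP-D3(BJ)/def2-SVP, in electronic energy, a conductor-like polarizable continuum model of acetonitrile in place of the gas phase moves the barrier, counted from the separated molecules, by 0.0 kcal/mol: the two values count as about the same. Finally, at B3LYP-D3(BJ)/def2-SVP, in electronic energy, the SMD (solvation model based on density) continuum model of toluene in place of the gas phase moves the barrier, counted from the separated molecules, by 0.6 kcal/mol: the two values count as about the same.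

The step leads to a six-membered ring. The reaction comes to a -51.5 kcal/mol reaction energy at ωB97M-V/def2-TZVP//B3LYP-D3(BJ)/def2-SVP in the gas phase, in electronic energy, between the separate, relaxed molecules of the two sides. The blind forecast of -37.0 kcal/mol for the reaction energy in electronic energy between the separate, relaxed molecules of the two sides at ωB97M-V/def2-TZVP//B3LYP-D3(BJ)/def2-SVP in the gas phase turned out 14.5 kcal/mol too high. The path ends with a -42.4 kcal/mol reaction energy at ωB97M-V/def2-TZVP//B3LYP-D3(BJ)/def2-SVP in the gas phase, in electronic energy, between the minima at the two ends of the path. The same path shows a -38.0 kcal/mol reaction energy at B3LYP-D3(BJ)/def2-SVP in the gas phase, in electronic energy, between the minima at the two ends of the path.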